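We put the drawing on the board: `c1[cH:5][c:1]([n:3]cc1N1CCN(CC1)C)[C:2](=[O:9])[NH:4][c:7]1nc2n([cH:6]1)cc(C)nc2C`. We begin at the methyl group on the piperazine ring, walk through that ring to its other nitrogen, and step onto the pyridine ring at the carbon across from C1. N3 sits beside C1, and C1 carries the carbonyl carbon C2, which holds O9. From C2 we cross to N4, which carries H4 and C7, and C7 belongs to a fused pair of rings with two methyl groups on its far side. C2-N4 is the moving part.

The step is a turn about the bond from carbon to nitrogen in an N-aryl amide. In the form it leaves C7 stands on the side of O9, and in the form it reaches H4 does. Behind both geometries and energies stands OrbMol v2, a neural network potential.

The forecaster saw the drawing, the kind of step and a note on the starting form, and no number. It took C2-N4 as the partial double bond of a secondary amide, with an electron-rich pyridine on the acyl side and an electron-poor fused ring on the nitrogen side. It judged the start especially favoured, with H4 reaching toward N3, a second weak contact from the ring nitrogen beside C7, and the whole molecule lying flat with the hydrogen on C6 touching O9. The end form, it reasoned, pressed the fused ring against the pyridine, lost that contact and forced twisting, which put it uphill by more than an ordinary anilide penalty. At the saddle the nitrogen lone pair left the carbonyl and the nitrogen pyramidalised; the electron-poor ring, already competing for that pair, eased the barrier, while the broken contact restored it, and the two effects roughly offset. It also pictured the axis stretching toward a single bond at the saddle.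

Now we turn to the calculation. Counting starts at the starting form, with gas-phase electronic energy, if nothing else is said. We read a 25.1 kcal/mol barrier in electronic energy and a barrier of 24.1 kcal/mol in free energy (298 K, one atmosphere, low modes after Grimme). One initial conformer stands behind the barrier. For the barrier in electronic energy the forecast stood at 17.0 kcal/mol, 8.1 kcal/mol too low. The board also carries 13.8 kcal/mol in electronic energy for the reverse step. The step ends 11.3 kcal/mol above its start in electronic energy. In free energy at 298 K the end lies at 10.7 kcal/mol against the start. The forecast of 7.0 kcal/mol for the end minus the start in electronic energy lay 4.3 kcal/mol too low.

Next we put the geometry beside those energies. C2-N4 measures 1.45 Å at the saddle, against 1.36 Å in the form it leaves and 1.38 Å in the form it reaches. For the axis at the saddle point the forecast was 1.44 Å, 0.01 Å too short. The total of the bond angles around N4 reads about 340° at the transition state, against 360° in the form it leaves and 355° in the form it reaches. At the saddle point both groups on N4 lean toward O9, one on each face of the carbonyl plane. At the transition state the dihedral angle O9-C2-N4-H4 comes to 72°; it is about 180° in the form it leaves and about 0° in the form it reaches. The torsion angle O9-C2-N4-C7 is about 0° in the form it leaves, -62° at the saddle point and about -155° in the form it reaches.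

We look now at the rest of the molecule. C7-N4 turns as well on the way. The tilt about C7-N4, counted from flat, moves from about 0° through about 30° at the saddle point to about 45°. The twist about C2-C1 (zero when flat) moves from about 0° through about 5° at the transition state to about 25°. The distance H4···N3 runs from 2.2 Å through 3.3 Å in the transition state to 3.8 Å.

OrbMol v2 approximates ωB97M-V with def2-TZVPD. One last note goes on the board. Only one of the two paths over the top was computed.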